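`C[C:4](N/[N:6]=[CH:5]\N)=[O:9]`

Let us start with the ring in which the bonds change: at the saddle point the reacting atoms C4, N6, C5 and O9 form a ring of four atoms. We draw the starting material, `C[C:4](N/[N:6]=[CH:5]\N)=[O:9]`, on the left of the board. C4 is the carbonyl carbon, bearing a methyl group, the oxygen O9 and a nitrogen that carries a hydrogen. That nitrogen is bonded to N6, and N6 is doubly bonded to C5, which carries an amino group.

On the right we draw `C[C:4]12N[N:6]1[CH:5](N)[O:9]2`. Two bonds are new. C4-N6 forms, and with the nitrogen between those two atoms this closes a three-membered ring. C5-O9 forms as well, and this closes a four-membered ring that shares the C4-N6 edge. To pay for the two new bonds, C4-O9 drops to a single bond and C5-N6 drops to a single bond. No atom leaves the molecule and no hydrogen moves; the whole step is two double bonds adding across each other within one chain.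

Now we can put our questions. How high is the climb to such a saddle point? And how much does that number move when we keep the structures and change only the level?

We fix the convention before any energy goes on the board: barriers are counted from the minimum at the reactant end of the path; unless something else is named they are given in electronic energy, in the gas phase, at B3LYP-D3(BJ)/def2-SVP.

For the climb on the geometry's own terms, the calculation gives a barrier of 69.7 kcal/mol in electronic energy above the minimum at the reactant end of the path at B3LYP-D3(BJ)/def2-SVP in the gas phase. Next we take the same functional without its correction term, where the calculation gives a barrier of 69.8 kcal/mol in electronic energy above the minimum at the reactant end of the path at B3LYP/def2-SVP//B3LYP-D3(BJ)/def2-SVP in the gas phase. Then we change functional and basis set, and the calculation gives a barrier of 63.8 kcal/mol in electronic energy above the minimum at the reactant end of the path at M06-2X/def2-TZVP//B3LYP-D3(BJ)/def2-SVP in the gas phase.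

The reaction energies go in a column of their own. The calculation gives a reaction energy of 57.2 kcal/mol in electronic energy between the minima at the two ends of the path at B3LYP-D3(BJ)/def2-SVP in the gas phase. Beside it stands a reaction energy of 57.0 kcal/mol in electronic energy between the minima at the two ends of the path at B3LYP/def2-SVP//B3LYP-D3(BJ)/def2-SVP in the gas phase. The third entry is a reaction energy of 46.3 kcal/mol in electronic energy between the minima at the two ends of the path at M06-2X/def2-TZVP//B3LYP-D3(BJ)/def2-SVP in the gas phase.

Now the shifts of the barrier, in the same order of levels. As the calculation has it, going from B3LYP-D3(BJ)/def2-SVP to B3LYP/def2-SVP//B3LYP-D3(BJ)/def2-SVP, in electronic energy in the gas phase, moves the barrier, counted from the minimum at the reactant end of the path, by 0.1 kcal/mol, which counts as about the same. For the other functional, going from B3LYP-D3(BJ)/def2-SVP to M06-2X/def2-TZVP//B3LYP-D3(BJ)/def2-SVP, in electronic energy in the gas phase, lowers the barrier, counted from the minimum at the reactant end of the path, by 5.9 kcal/mol.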